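In the reaction as drawn, `[C:2]([C@@H]1C(=O)C=C(Nc2ccc(Cl)cc2)C[C@H]1C)(=O)[O-:4].[Br:1][CH2:5]c1ccc(F)cc1>>[C:2]([C@H]1[C@H](C)CC(Nc2ccc(cc2)Cl)=CC1=O)(=O)[O:4][CH2:5]c1ccc(F)cc1.[Br-:1]`, the reacting oxygen O4 belongs to the carboxylate group of the substrate. Its carbon, C2, stands on a ring carbon flanked by the ring ketone carbon and by the carbon that bears the methyl group. Elsewhere the ring carries a nitrogen with a para-chlorophenyl group. In the fluorobenzyl bromide, the reacting carbon C5 is a methylene group, bonded to Br1 and to a para-fluorophenyl ring. Two bonds are at stake: O4-C5 forms and C5-Br1 breaks, which gives the ester and the bromide ion as products.

In kind, the step is an SN2 attack on an alkyl halide by a carboxylate.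

The drawing leaves the transition state open. How long are the two changing bonds there? The optimised structure has 2.06 Å for O4-C5 and 2.44 Å for C5-Br1 at the transition state. Those lengths can be set beside C5-Br1 at 1.98 Å at the reactant end and O4-C5 at 1.46 Å at the product end.

For the next question, the charges and the Wiberg bond orders come from GFN2-xTB. How far has each bond changed at the transition state? The structure shows an O4-C5 bond order of 0.29 in the transition structure and a C5-Br1 bond order of 0.51. O4 is bonded to C2 as well, and there the computation yields a C2-O4 bond order of 1.41.

Which partner gives electrons to the other? In the computed charges, the substrate has given up charge at the transition state, and the fluorobenzyl bromide has taken up charge at the saddle point.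

How high, then, is the barrier?

The source of the energies and coordinates is OrbMol v2, which is a neural network potential.

For this last question, barriers start from the two partners' complex, as gas-phase electronic energy, save where noted.

The calculation returns a barrier of 11.8 kcal/mol. The barrier rests on a single initial conformer. The potential aims to copy ωB97M-V/def2-TZVPD.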